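`C[SiH:6](C)[O:4]/[CH:1]=[CH:8]\[C:9](c1ccc([N+](=O)[O-])cc1)=[O:5]`

O5-Si6 and O4-Si6 are the bonds to be made and broken in `C[SiH:6](C)[O:4]/[CH:1]=[CH:8]\[C:9](c1ccc([N+](=O)[O-])cc1)=[O:5]>>C[SiH:6](C)[O:5]/[C:9](c1ccc([N+](=O)[O-])cc1)=[CH:8]\[CH:1]=[O:4]`. The step drawn here, read from left to right, is a 1,5-shift of a silyl group between the two oxygens of a silyl enol ether of a 1,3-dicarbonyl compound.

What does the reactant hold? Its chain runs from O4 through C1 and C8 to C9 and ends at O5. O4 is joined to C1 by a single bond and carries the silyl group, whose silicon, Si6, bears two methyl groups and one hydrogen. C1 and C8 each bear one hydrogen and are joined by a double bond. C8 is joined to C9 by a single bond. C9 is a ketone carbon: it is double-bonded to O5 and carries a benzene ring with a nitro group para to C9. That benzene ring is the one ring drawn in either structure.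

What sets the two ends of the chain apart? C1 bears a hydrogen, and C9 bears the nitrophenyl ring.

What changes at silicon? O5-Si6 forms and O4-Si6 breaks. Si6 bears its two methyl groups and its hydrogen on both sides of the reaction.

What changes along the chain? C1-O4 rises to a double bond and C8-C1 drops to a single bond. C9-C8 rises to a double bond and O5-C9 drops to a single bond.

What is new in the product? The silyl group now stands on O5, at the carbon that bears the nitrophenyl ring, and C1 is an aldehyde carbon.

Both barriers are electronic energies in the gas phase, counted from the reactant at its lowest located minimum, on geometries from B3LYP-D3(BJ)/def2-SVP. Between B3LYP-D3(BJ)/def2-SVP and B3LYP-D3(BJ)/def2-TZVP this step's barrier moves by +0.7 kcal/mol: from 8.0 kcal/mol to 8.7 kcal/mol. Of its class 96 steps are computed alike: for them that move has a median of +0.7 kcal/mol, and eight of ten lie between +0.2 kcal/mol and +1.4 kcal/mol: this step lies inside that span. Add the class's median to a barrier at B3LYP-D3(BJ)/def2-SVP: in eight of ten or more of these steps the sum lay within 0.7 kcal/mol of the barrier at B3LYP-D3(BJ)/def2-TZVP; on a next step of the class allow for as much. On this step itself 8.0 kcal/mol with the median added gives 8.7 kcal/mol, 0.0 kcal/mol from the 8.7 kcal/mol at B3LYP-D3(BJ)/def2-TZVP: within that allowance; without the median added the miss is 0.7 kcal/mol; this step is one of the 96 steps counted.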